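Before anything is computed, what does the drawing itself allow us to say? One reactant is `C=C/[CH:3]=[N+:5](/C)[CH2-:4]`. Its C3 carries a vinyl group and is joined to N5, which bears a methyl group and the formal positive charge. On the other side of N5 sits C4, a bare methylene end with the formal negative charge. The other reactant is `C1CC1[C:2]#[CH:9]`. Its C2 carries a cyclopropyl group, and its C9 carries only hydrogen. Neither molecule has two alike ends, so the ends of the one can meet the ends of the other in two ways.

Which bonds does each way make? On the substituted carbon at unsubstituted carbon path, C3 bonds to C9 and C4 bonds to C2: `C=C/[CH:3]=[N+:5](/C)[CH2-:4].C1CC1[C:2]#[CH:9]>>C=C[C@H:3]1[N:5](C)[CH2:4][C:2](C2CC2)=[CH:9]1`. On the substituted carbon at substituted carbon path, C3 bonds to C2 and C4 bonds to C9: `C=C/[CH:3]=[N+:5](/C)[CH2-:4].C1CC1[C:2]#[CH:9]>>C=C[C@H:3]1[N:5](C)[CH2:4][CH:9]=[C:2]1C1CC1`. Each product holds a ring of five atoms, made up of C3, N5, C4, C2 and C9, with C2 and C9 joined by a double bond, the C3-N5 double bond now single, and N5 neutral. The two products differ in the place of the cyclopropyl group: in one it stands on the ring carbon bonded to C4, in the other on the ring carbon bonded to C3, which bears the vinyl group.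

Which of the two should have the lower barrier? The forecaster reasoned that the bare methylene end C4 would be the attacking end of the dipole. It reasoned that C4 would go for C9 as the open end of the triple bond, and that the cyclopropyl group would then ease the charge building on C2, though this last point is probably mistaken, since that charge would be negative and cyclopropyl is chiefly an electron donor. The forecaster thought that C3-C2 would be the long, late bond, and that the vinyl and cyclopropyl groups would therefore meet only in part. The forecaster expected that the substituted carbon at substituted carbon path would have the lower barrier.

Unless something else is named, barriers are counted from the separated molecules and given in electronic energy, in the gas phase, at ωB97M-V/def2-TZVP//B3LYP-D3(BJ)/def2-SVP. The blind forecast that the substituted carbon at substituted carbon path would have the lower barrier does not hold: the barrier in electronic energy above the separated molecules at ωB97M-V/def2-TZVP//B3LYP-D3(BJ)/def2-SVP in the gas phase on the substituted carbon at substituted carbon path, 1.8 kcal/mol, and that on the substituted carbon at unsubstituted carbon path, 2.7 kcal/mol, are about the same.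

How far apart do those two barriers stand, exactly? The barrier in electronic energy above the separated molecules at ωB97M-V/def2-TZVP//B3LYP-D3(BJ)/def2-SVP in the gas phase of the substituted carbon at unsubstituted carbon path and that of the substituted carbon at substituted carbon path lie 0.9 kcal/mol apart, which counts as about the same. Is a gap of that width enough to separate the two paths? The substituted carbon at substituted carbon path and the substituted carbon at unsubstituted carbon path lie too close to name a winner. What of the two products, then? The reaction energy in electronic energy between the separate, relaxed molecules of the two sides at ωB97M-V/def2-TZVP//B3LYP-D3(BJ)/def2-SVP in the gas phase on the substituted carbon at substituted carbon path, -82.1 kcal/mol, and that on the substituted carbon at unsubstituted carbon path, -81.6 kcal/mol, are about the same.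

A sceptic still wants to know what the two transition states look like, and for that the terms must be fixed. The charges are IAO charges and the bond orders are of Wiberg's kind, in the IAO basis, at B3LYP-D3(BJ)/def2-SVP. Where do the saddle points stand on their paths? The transition state is early in both paths. Do the paths differ in how much bonding and how much shift of charge has taken place there? The two paths are about the same in the mean share of their change in bond order that the two forming bonds have made, the charge on C3 and the charge on C4, all at the transition state. Is the balance between the two forming bonds the same as well? The synchronicity at the transition state of the substituted carbon at unsubstituted carbon path, 0.89, is larger than that at the transition state of the substituted carbon at substituted carbon path, 0.72. For one of the two paths the calculation names the pair outright: C4-C2 and C3-C9 are about equally far along at the transition state of the substituted carbon at unsubstituted carbon path.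

What charge do the two carbons of the former triple bond carry at these points? The optimised saddle points have -0.06 e on C2 at the transition state of the substituted carbon at substituted carbon path and -0.27 e on C9. Beside these stand -0.07 e on C2 at the transition state of the substituted carbon at unsubstituted carbon path and -0.27 e on C9.

One further pair of barriers remains to be seen. The barrier in electronic energy above the separated molecules at B3LYP-D3(BJ)/def2-SVP in the gas phase on the substituted carbon at substituted carbon path, -1.1 kcal/mol, is lower than that on the substituted carbon at unsubstituted carbon path, 1.1 kcal/mol.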